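Let us take this case slowly, and you start with me at the reactant end of the path, where every bond is still as drawn. The molecule is `C/[C:2](O)=[N:1]/[C:9](O)=[CH:3]\C`, an open chain. Read it with the labels. C2 carries a methyl group and a hydroxyl group and is drawn with a double bond to N1. N1 is joined by a single bond to C9, which carries a hydroxyl group of its own. C9 is drawn with a double bond to C3, and C3 bears one hydrogen and a methyl group. So the four labelled atoms make a chain that runs C2, N1, C9, C3, with a double bond at each end.

Now look at the product, `C[C@@:2]1(O)[N:1]=[C:9](O)[C@H:3]1C`. What is new? C2 and C3, the two ends of that chain, are joined, so a ring of four atoms has closed. C2-C3 forms. The other three bonds stay in place and change their order as drawn: C2-N1 drops to a single bond, C9-N1 rises to a double bond, and C9-C3 drops to a single bond. Both C2 and C3 are stereocentres in the product. The whole change is `C/[C:2](O)=[N:1]/[C:9](O)=[CH:3]\C>>C[C@@:2]1(O)[N:1]=[C:9](O)[C@H:3]1C`, and at the transition state the reacting atoms form a ring of four atoms.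

That leaves you with questions the drawing does not answer. How long is C2-C3 at the points along the way, and how much of a bond is it there? Where on the path does the transition state lie? How high is it?

Two conventions come next, and then we walk. For the energies, the level is B3LYP-D3(BJ)/def2-SVP in the gas phase and the energies are given in electronic energy, unless something else is named; a barrier is counted from the minimum at the reactant end of the path. For the bonding, charges are IAO charges and bond orders are Wiberg bond orders in the IAO basis.

Does the path pause anywhere between chain and ring? In the calculation, the path runs in one stage.

Take your place near the start of the stretch and keep your eye on the two chain ends, C2 and C3. What separates them there, and what does the molecule cost? At this point, 3% into the stretch of the path in which the bonds change, the electronic energy at B3LYP-D3(BJ)/def2-SVP in the gas phase stands at 34.5 kcal/mol above the minimum at the reactant end of the path; C2-C3 is 2.57 Å long (bond order 0.11).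

Next, look for the top. Where is it? As computed, the transition state lies at 41% of the stretch of the path in which the bonds change, and judged by how far the bond changes have come, the transition state is central. And the new bond itself, where does it reach its midpoint? By its bond order, C2-C3 is half changed at 47% of the stretch of the path in which the bonds change.

How high is that top? The optimised saddle point stands for a barrier in electronic energy above the minimum at the reactant end of the path at B3LYP-D3(BJ)/def2-SVP in the gas phase that comes to 44.6 kcal/mol. A second level on the same geometry yields a barrier in electronic energy above the minimum at the reactant end of the path at ωB97M-V/def2-TZVP//B3LYP-D3(BJ)/def2-SVP in the gas phase that comes to 44.8 kcal/mol.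

Now cross over and walk toward the ring. The thing to watch is again the distance between C2 and C3, together with the energy of the molecule at the far end of the stretch. What do you find there? Close to the product end, 99% into the stretch of the path in which the bonds change, the electronic energy at B3LYP-D3(BJ)/def2-SVP in the gas phase stands at 21.3 kcal/mol above the minimum at the reactant end of the path; C2-C3 is 1.73 Å long (bond order 0.87).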